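Look at the two partners in this reaction: `c1csc([C:4]#[N+:5][O-:9])c1.C[C:3](Cl)=[CH2:1]>>C[C@@:3]1(Cl)[O:9][N:5]=[C:4](c2cccs2)[CH2:1]1`. What sits on the reacting atoms? On the left, C4 carries a thiophene ring and is joined by a triple bond to N5, which has a positive formal charge and holds O9, which has a negative one. On the right you have an alkene with two different ends. C1 is a methylene end with two hydrogens, and C3 carries a chlorine atom and a methyl group. Now read across the arrow. The new bonds are C4-C1 and O9-C3, so two bonds form. C1-C3 drops to a single bond. C4-N5 is drawn triple on the left and double on the right. The product has a ring of five atoms, with the chlorine and the methyl group both on C3, next to O9. The step drawn here, read from left to right, is a 1,3-dipolar cycloaddition of a nitrile oxide to an alkene.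

What is open? How high is the barrier of this step? From which point do you count it? Does the number stay put when you change the level? Settle the convention now: energies are given in electronic energy at ωB97M-V/def2-TZVP//B3LYP-D3(BJ)/def2-SVP in the gas phase and a barrier is counted from the separated molecules, unless something else is named. The calculation finds a 14.7 kcal/mol barrier above the separated molecules, in electronic energy at ωB97M-V/def2-TZVP//B3LYP-D3(BJ)/def2-SVP in the gas phase.

Is that the barrier, then? The two partners also form a complex at the reactant end of the path, and that minimum is a starting point of its own. From there the same saddle point carries a 19.7 kcal/mol barrier above the complex of the two partners, in electronic energy at ωB97M-V/def2-TZVP//B3LYP-D3(BJ)/def2-SVP in the gas phase. How far apart do the two starting points lie at the level of the geometries? Counted from the complex of the two partners the barrier in electronic energy at B3LYP-D3(BJ)/def2-SVP in the gas phase is 7.7 kcal/mol higher than counted from the separated molecules. The depth of the complex is no sharp number here: in a double-zeta basis close partners borrow each other's basis functions, and that lowers both the complex and the transition state by a few kcal/mol against the separated molecules.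

And the level? Keep every geometry as it is, and change only the method behind the energy. Side by side, the barrier in electronic energy above the separated molecules in the gas phase, always with the saddle point and the minima on both sides as optimised at B3LYP-D3(BJ)/def2-SVP, comes to 10.2 kcal/mol at B3LYP-D3(BJ)/def2-SVP, 8.7 kcal/mol at B3LYP-D3(BJ)/6-31G(d), 12.4 kcal/mol at PBE0-D3(BJ)/def2-TZVP and 14.7 kcal/mol at ωB97M-V/def2-TZVP. Take the two shifts against the geometry's own level, one at a time. For the first, going from B3LYP-D3(BJ)/def2-SVP to B3LYP-D3(BJ)/6-31G(d)//B3LYP-D3(BJ)/def2-SVP, in electronic energy in the gas phase, lowers the barrier, counted from the separated molecules, by 1.5 kcal/mol. For the second, going from B3LYP-D3(BJ)/def2-SVP to PBE0-D3(BJ)/def2-TZVP//B3LYP-D3(BJ)/def2-SVP, in electronic energy in the gas phase, raises the barrier, counted from the separated molecules, by 2.2 kcal/mol.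

Where does the step lead? The step has a reaction energy of -49.6 kcal/mol between the minima at the two ends of the path, in electronic energy at ωB97M-V/def2-TZVP//B3LYP-D3(BJ)/def2-SVP in the gas phase. The geometry's own level gives a reaction energy of -39.4 kcal/mol between the minima at the two ends of the path, in electronic energy at B3LYP-D3(BJ)/def2-SVP in the gas phase.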